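The groups at the reacting atoms can be read off the reaction as drawn: `CC(=O)[N:5]=[S@@:2](c1ccccc1Cl)[CH2:1][C:6](C)=[CH2:9]>>CC(=O)[N:5]([CH2:9][C:6](C)=[CH2:1])[S:2]c1ccccc1Cl`. As drawn, from left to right, this step is a [2,3] rearrangement of an allyl sulfilimine to an N-allyl sulfenamide. In the reactant, the sulfur atom S2 carries three groups: a phenyl ring with a chlorine ortho to the sulfur, the methylene carbon C1, and N5 through a double bond. N5 bears an acetyl group, bonded through its carbonyl carbon, and has S2 as its one other neighbour. C1 is joined to C6, an alkene carbon that holds a methyl group and a double bond to the terminal methylene carbon C9. S2 is drawn as a stereocentre on this side of the arrow. The product is a neutral molecule in which N5 holds three groups: the acetyl group, S2 and C9. S2 has two neighbours there, N5 and the chlorophenyl ring, and carries no stereo mark. The new bond on the product side is C9-N5, between the methylene carbon at the alkene end of the reactant and the nitrogen. C1-S2 breaks, which separates the sulfur from its methylene carbon. C6-C1 rises to a double bond, and C9-C6 drops to a single bond. C1 is the terminal methylene carbon of the product alkene, and C9 is a methylene carbon standing between N5 and C6. The link between S2 and N5 is drawn double in the reactant and single in the product. One set of geometries, optimised at B3LYP-D3(BJ)/def2-SVP, serves both levels; the energies are electronic, in the gas phase; each reaction energy is taken between the reactant and the product, each at its lowest located minimum. This step's reaction energy is -30.1 kcal/mol at B3LYP-D3(BJ)/def2-SVP and -22.8 kcal/mol at B3LYP-D3(BJ)/def2-TZVP; that is a shift of +7.3 kcal/mol. Among the 70 steps counted for this class, the median shift is +8.7 kcal/mol and eight of ten fall between +7.9 kcal/mol and +9.6 kcal/mol; this step, one of those counted, lies under that span. For a further step of this class, the reaction energy at B3LYP-D3(BJ)/def2-TZVP is estimated as the one at B3LYP-D3(BJ)/def2-SVP plus 8.7 kcal/mol, with a margin of 0.9 kcal/mol, that span's farthest reach from its median; the margin tells how well the one level can stand in for the other in this class, not how accurate either is. Applied to this step, the rule turns -30.1 kcal/mol into -21.4 kcal/mol (plus 8.7 kcal/mol); at B3LYP-D3(BJ)/def2-TZVP the calculation gives -22.8 kcal/mol, 1.4 kcal/mol away, outside the margin; without the median shift the two values lie 7.3 kcal/mol apart.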